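`C[C:4](F)=[CH2:6].Clc1ccc([C:10](=[O:7])[O:8][OH:3])cc1>>C[C@:4]1(F)[CH2:6][O:3]1.Clc1ccc([C:10]([OH:7])=[O:8])cc1`

`C[C:4](C)=[CH2:6].Clc1ccc([C:10](=[O:7])[O:8][OH:3])cc1>>C[C:4]1(C)[CH2:6][O:3]1.Clc1ccc([C:10]([OH:7])=[O:8])cc1`

Read from left to right, both reactions drawn here are of one class: each is an epoxidation of an alkene by a peracid (the Prilezhaev reaction).

One group differs between the two drawings: the fluoro member has a fluorine on C4 where the methyl member has a second methyl group. That group sits directly on a reacting atom, as C4 gains a bond to O3, and it is one bond away from C6, the other alkene carbon.

The alkenes, then. In the fluoro member, C4 carries a methyl group and the fluorine and is double-bonded to the methylene end, C6. In the methyl member, the alkene is isobutene: C4 carries two methyl groups and is double-bonded to C6.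

The partner is the same in both reactions: para-chloroperbenzoic acid. Its ring bears chlorine opposite C10, the carbonyl carbon. C10 is double-bonded to O7 and single-bonded to O8. O8 is joined to O3, and O3 carries H3.

Both reactions make and break the same bonds. C6-O3, C4-O3 and H3-O7 form, while O3-H3 and O3-O8 break. C6-C4 drops to a single bond, C10-O7 drops to a single bond, and O8-C10 rises to a double bond.

Two products come out of each reaction. One is an epoxide, a three-membered ring. Its ring atoms are C4, C6 and O3, and C4 keeps its two substituents: methyl and fluorine in the fluoro member, with a defined configuration drawn at C4, and two methyl groups in the methyl member. The other is para-chlorobenzoic acid, with the former H3 now on O7.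

The numbers compared are electronic energies at B3LYP-D3(BJ)/def2-SVP; two barriers that lie 1.0 kcal/mol or less apart count as too close to call; the geometries come from the gas phase for both media; the two barriers have one kind of zero: the separated molecules.

The fluoro member's barrier stands at 12.0 kcal/mol and the methyl member's at 9.5 kcal/mol in the gas phase; the methyl member's is the lower by 2.5 kcal/mol.

In a conductor-like polarizable continuum model of toluene, the fluoro member has a barrier of 10.6 kcal/mol and the methyl member one of 8.2 kcal/mol: the two lie 2.4 kcal/mol apart, and the methyl member has the lower barrier.

The change from the gas phase to the conductor-like model of toluene moves the fluoro member's barrier by -1.4 kcal/mol and the methyl member's by -1.3 kcal/mol; taken as the methyl member's barrier less the fluoro member's, the gap is -2.5 kcal/mol in the gas phase and -2.4 kcal/mol in the conductor-like model of toluene, a move of 0.1 kcal/mol.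

For the 549 pairs counted in this class, which 402 reactions make up, a gap moves by 0.3 kcal/mol in the median where a barrier moves by 0.8 kcal/mol (sizes alone), and by 0.7 kcal/mol or less in eight pairs of ten; of the 388 pairs whose gap is called in the gas phase, the order is kept in the conductor-like model of toluene by 357, turned round by none and too close to call for 31; this pair is among those counted.

If a further pair of this class is in question, the estimate of the gap in the conductor-like model of toluene is the gap in the gas phase, to within 0.7 kcal/mol in eight cases of ten; a barrier by itself moves by 0.8 kcal/mol in the median, at least twice as far as a gap (0.3 kcal/mol); these numbers leave aside how near the continuum model comes to the truth.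

Worked on this pair: a move of 0.1 kcal/mol, within the 0.7 kcal/mol that eight of ten keep; the methyl member has the lower barrier in the gas phase and in the conductor-like model of toluene alike: the order holds.

How often such an estimate holds was counted on some computed cases of the class; for further cases it may hold less often.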